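In the step `C/[C:4]([C:1](=O)O)=[C:2](\N)[OH:9]>>C[C:4]#[C:2]N.O=[C:1](O)[OH:9]`, which bonds change, and what correction does its barrier carry?

At the saddle point the reacting atoms C1, C4, C2 and O9 form a ring of four atoms, and every bond that changes lies in this ring. This step is classed by the bonds that change in it: a carbon-oxygen bond forms, a carbon-carbon bond breaks, a carbon-oxygen bond breaks and a carbon-carbon double bond becomes a triple bond; the other members are steps that start from one molecule, taken from a public data set and computed anew, that share this pattern. The sorting looks at the changing bonds and at which of them share an atom, at nothing beyond in the molecule; the members hold up to 10 non-hydrogen atoms.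

The reactant `C/[C:4]([C:1](=O)O)=[C:2](\N)[OH:9]` is one molecule, an alkene with four groups on its double bond C2-C4. C4 bears a methyl group and the carboxylic acid carbon C1, which has a carbonyl oxygen and a hydroxyl group of its own. C2 bears an amino group and the hydroxyl oxygen O9. As drawn, the methyl and amino groups stand on one side of the double bond, and C1 and O9 stand on the other.

O9 changes partners: C2-O9 breaks and the new bond C1-O9 forms. C1-C4 breaks, and this parts C1 from the carbon chain. The double bond C2-C4 rises to a triple bond. Two molecules result. The alkyne `C[C:4]#[C:2]N` is new in its triple bond, with the methyl group as the one substituent on C4 and the amino group as the one substituent on C2. In carbonic acid, `O=[C:1](O)[OH:9]`, C1 now bears three oxygens, and O9 is one of them.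

Measured from the minimum at the reactant end of the path, the two barriers share one level, B3LYP-D3(BJ)/def2-SVP, which also gave geometries and harmonic frequencies; the gas counts as ideal, 1 atm, 298.15 K; in this class one molecule passes through the saddle point. A free energy of activation holds more than the electronic barrier: the changes in zero-point energy and thermal enthalpy, and the entropy change times minus the temperature. For this step the calculation gives 93.9 kcal/mol in electronic energy and 91.4 kcal/mol in free energy: its correction is -2.5 kcal/mol. In the 78 steps counted for this class the median correction is -3.0 kcal/mol, four in five from -4.5 kcal/mol to -2.0 kcal/mol; this step's correction lies inside that range. To estimate a further step of this class, take 3.0 kcal/mol off its electronic barrier and expect to be within 1.5 kcal/mol, as for at least four in five counted steps. What the median correction gives here, 90.9 kcal/mol, misses the computed 91.4 kcal/mol by 0.5 kcal/mol: inside the margin.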